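A: How does this carboxylate lose carbon dioxide, and which atoms should I watch while it does?

B: Let us read the drawing slowly, and begin at the reactant end of the path, with the anion as drawn: `CC(C)(C)c1cc[c:2]2c(c1)[c:1]([C:8](=[O:6])[O-:9])[n:10][o:3]2`. A benzene ring carrying a tert-butyl group is fused to a five-membered ring. In that five-membered ring C1 is joined to N10, N10 to O3, and O3 to C2, a carbon of the benzene ring. Outside the ring, C1 carries the carboxylate carbon C8, and C8 carries O6 and O9, with the negative charge drawn on O9. The whole reaction reads `CC(C)(C)c1cc[c:2]2c(c1)[c:1]([C:8](=[O:6])[O-:9])[n:10][o:3]2>>CC(C)(C)c1cc[c:2]([O-:3])c([C:1]#[N:10])c1.[C:8](=[O:6])=[O:9]`. Now compare the two sides. On the right, O3 stands on C2 alone and holds the negative charge, C1 and N10 make up a cyano group, and C8, O6 and O9 stand apart as carbon dioxide. Two bonds break as drawn, C8-C1 and N10-O3. Breaking C8-C1 detaches the carboxylate carbon from the ring system, and breaking N10-O3 opens the five-membered ring.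

As drawn, from left to right, this step is a Kemp decarboxylation, in which a 1,2-benzisoxazole-3-carboxylate loses carbon dioxide in one step as the N-O bond breaks.

To travel along the path we need two conventions. What follows is electronic energy at B3LYP-D3(BJ)/ma-def2-SVP (with p functions on hydrogen) in a conductor-like polarizable continuum model of acetonitrile wherever nothing else is named, with each barrier counted from the minimum at the reactant end of the path; the geometries were optimised in that medium too. Bond orders are Wiberg bond orders in the IAO basis.

Put your finger on C8-C1 and N10-O3, the two bonds that must break. In the calculation, at 4% of the stretch of the path in which the bonds change the electronic energy at B3LYP-D3(BJ)/ma-def2-SVP (with p functions on hydrogen) in a conductor-like polarizable continuum model of acetonitrile is 4.6 kcal/mol above the minimum at the reactant end of the path, with C8-C1 at 1.56 Å (bond order 0.87), N10-O3 at 1.50 Å (0.96).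

Where does the transition state lie? The transition state lies at 57% of the stretch of the path in which the bonds change. How high does it stand? The climb to it comes out as a barrier in electronic energy above the minimum at the reactant end of the path at B3LYP-D3(BJ)/ma-def2-SVP (with p functions on hydrogen) in a conductor-like polarizable continuum model of acetonitrile that comes to 21.2 kcal/mol. Next to that stands a barrier in electronic energy above the minimum at the reactant end of the path at ωB97M-V/def2-TZVP//B3LYP-D3(BJ)/ma-def2-SVP (with p functions on hydrogen) in a conductor-like polarizable continuum model of acetonitrile that comes to 29.0 kcal/mol.

How far have the two breaking bonds come at that saddle point? The two breaking bonds have made 57% of their change in bond order at the transition state, on average: by that measure (under 40% early, over 60% late) it is central; where it lies on the way, in per cent of the stretch, is another measure.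

Now set C8-C1 beside N10-O3. Do these two bonds change together, or one after the other? Along the path N10-O3 changes before C8-C1. Which of the two has come further at the transition state? N10-O3 is further along than C8-C1 at the transition state. Each bond has its own midpoint in the calculation: N10-O3 reaches half of its change at 43% of the stretch of the path in which the bonds change, and C8-C1 reaches half of its change at 59% of that stretch. The path runs in one stage.

Look once more at C8-C1 and N10-O3: at 100% of the stretch of the path in which the bonds change the electronic energy at B3LYP-D3(BJ)/ma-def2-SVP (with p functions on hydrogen) in a conductor-like polarizable continuum model of acetonitrile is 5.1 kcal/mol above the minimum at the reactant end of the path, with C8-C1 at 2.29 Å (bond order 0.07), N10-O3 at 2.53 Å (0.04). Note that the point at 100% of that stretch is not the path's end: its energy stands 28.8 kcal/mol above the minimum at the product end of the path. The whole step carries a reaction energy in electronic energy between the minima at the two ends of the path at B3LYP-D3(BJ)/ma-def2-SVP (with p functions on hydrogen) in a conductor-like polarizable continuum model of acetonitrile that comes to -23.7 kcal/mol.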